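How far along its path does the saddle point of this step lie, and where does that place it among the steps of its class?

Let us take it slowly, and begin at the reactant end of the path, where no bond has started to change yet and the two molecules are still as they are drawn. The whole reaction is `CC[C:4]#[N+:8][CH2-:7].COC[CH:2]=[CH2:1]>>CC[C:4]1=[N:8][CH2:7][CH2:1][C@H:2]1COC`. The step drawn here, read from left to right, is a 1,3-dipolar cycloaddition of a nitrile ylide to an alkene.

Start with the nitrile ylide, `CC[C:4]#[N+:8][CH2-:7]`. Read it atom by atom. An ethyl group stands on C4, C4 is joined to N8 by a triple bond, and N8 is joined to C7 by a single bond. N8 carries the formal positive charge. C7 is a methylene end with two hydrogens, and it carries the formal negative charge. So this molecule offers a chain of three atoms, with C4 at one end and C7 at the other.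

Now the alkene, `COC[CH:2]=[CH2:1]`. Its double bond joins C2 to C1. C1 is a methylene end with two hydrogens and nothing else on it. C2 holds one hydrogen and a methoxymethyl group, whose methylene carbon stands directly on C2 and whose oxygen stands one atom further out, capped by a methyl group.

The product tells us how the ends pair up: `CC[C:4]1=[N:8][CH2:7][CH2:1][C@H:2]1COC`. It is a five-membered ring with one nitrogen in it. Going round that ring, the atoms run C4, N8, C7, C1, C2 and back to C4. Reading it against the two reactants, C4-C2 forms, a new bond from the carbon with the ethyl group to the carbon with the methoxymethyl group. C7-C1 forms as well, a new bond between the two methylene ends. That makes two bonds that form, and none that breaks. C2-C1 drops to a single bond. C4 and N8 are now joined by a double bond, and the product carries no formal charges.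

So the groups of this step sit at one of the new bonds: the ethyl group on C4 and the methoxymethyl group on C2. At the other new bond, C7 and C1 carry only hydrogens as substituents.

How far a bond has come means the share that it has made of its change in Wiberg bond order between the path's two ends; energies are electronic, at B3LYP-D3(BJ)/def2-SVP, in the gas phase, counted from the complex of the two partners. The barrier comes to 7.3 kcal/mol, the reaction energy to -66.9 kcal/mol. At the saddle point C4-C2 measures 2.45 Å (bond order 0.22) and C7-C1 measures 2.51 Å (bond order 0.24). 23%: so far, on the mean, the two forming bonds have come at the saddle point; over 166 steps of the class, computed alike, the median is 23%, and the middle eight tenths run from 17% to 27%: this step lies inside that span. Cut in two at their median reaction energy, -61.9 kcal/mol, these steps part so: the more downhill half has its saddle points at a median of 22%, the other half at 24%: in this class the bonds have come less far at the saddle points of the more downhill steps; this step is of the more downhill half. Taken class by class, 87 classes computed alike: the classes' saddle points lie at a median of 27% in the third with the most downhill median reaction energies (-107.9 kcal/mol to -31.5 kcal/mol), 39% in the middle third, 51% in the third at the uphill end (-9.5 kcal/mol to +39.7 kcal/mol); this step's class, at -61.9 kcal/mol, belongs to the first third; for related steps textbooks know this direction, the more downhill the earlier the saddle point, as the Hammond postulate. Eight of ten or more of the steps of this step's class keep within 6 points of its median; allow for as much on a next step of the class; less far the more downhill that next step is. For steps of this kind the more reliable ωB97M-V/def2-TZVP puts the reaction energy about 8 kcal/mol lower than B3LYP-D3(BJ)/def2-SVP does, which would make it about -75 kcal/mol for this step. At ωB97M-V/def2-TZVP the median reaction energy for this step's class would be about -70 kcal/mol in place of -61.9 kcal/mol.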